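Look at the two alkynes on the board, `FC(F)(F)c1ccc([C:6]#[CH:5])cc1` and `CC(C)(C)[C:6]#[CH:5]`. What sits on the reacting atoms? In both, C5 carries a hydrogen. C6 carries the group we vary: a 4-(trifluoromethyl)phenyl ring in one molecule, a tert-butyl group in the other. The partner is the same each time, `[CH:3]#[N+:9][CH2-:7]`, with C3 at one end, N9 in the middle and the methylene carbon C7 at the other end. Here is the reaction as drawn for the aryl case: `[CH:3]#[N+:9][CH2-:7].FC(F)(F)c1ccc([C:6]#[CH:5])cc1>>FC(F)(F)c1ccc([C:6]2=[CH:5][CH:3]=[N:9][CH2:7]2)cc1`. Two bonds form, C3-C5 and C7-C6. The product holds a five-membered ring. You can see that the group we vary stands directly on C6, an atom that gains a bond.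

What would you expect from the structures alone? The forecaster reasoned that the partner would act as a nucleophilic dipole. It reasoned that the outcome should hang on how readily the alkyne would accept electron density. An aryl ring conjugated with the triple bond should lower the alkyne's empty orbital, and a trifluoromethyl group should pull the same way. The tert-butyl group would raise that orbital and offer no conjugation. The forecaster expected that group to stand in the way of C7 on its approach to C6. The forecaster concluded that the 4-(trifluoromethyl)phenyl member would have the lower barrier, and it guessed a definite gap between the two.

Energies are given in electronic energy at ωB97M-V/def2-TZVP//B3LYP-D3(BJ)/def2-SVP in the gas phase and a barrier is counted from the separated molecules, unless something else is named. The blind forecast that the 4-(trifluoromethyl)phenyl member would have the lower barrier holds: the barrier in electronic energy above the separated molecules at ωB97M-V/def2-TZVP//B3LYP-D3(BJ)/def2-SVP in the gas phase for the tert-butyl member, 11.4 kcal/mol, is higher than that for the 4-(trifluoromethyl)phenyl member, 7.8 kcal/mol. On the size of the gap, the blind forecast of 5.0 kcal/mol for the gap by which the 4-(trifluoromethyl)phenyl member would lie below the other, both barriers taken in electronic energy above the separated molecules at ωB97M-V/def2-TZVP//B3LYP-D3(BJ)/def2-SVP in the gas phase, came out 1.4 kcal/mol too large, which counts as a hit. Set side by side, the barrier in electronic energy above the separated molecules at ωB97M-V/def2-TZVP//B3LYP-D3(BJ)/def2-SVP in the gas phase of the 4-(trifluoromethyl)phenyl member lies 3.6 kcal/mol below that of the tert-butyl member. Take one further pair of barriers. The barrier in electronic energy above the separated molecules at B3LYP-D3(BJ)/def2-SVP in the gas phase for the tert-butyl member, 8.9 kcal/mol, is higher than that for the 4-(trifluoromethyl)phenyl member, 4.7 kcal/mol.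

Now go to the two transition states. Which bond do you ask about? Start with C7-C6, the new bond at C6. C7-C6 at the transition state of the tert-butyl member, 2.57 Å, is shorter than that bond at the transition state of the 4-(trifluoromethyl)phenyl member, 2.61 Å. Then move to C5 and its new bond, C3-C5. C3-C5 at the transition state of the 4-(trifluoromethyl)phenyl member, 2.31 Å, is shorter than that bond at the transition state of the tert-butyl member, 2.39 Å. How do the two distances stand inside each structure? C3-C5 at the transition state of the tert-butyl member, 2.39 Å, is shorter than C7-C6, 2.57 Å. C7-C6 at the transition state of the 4-(trifluoromethyl)phenyl member, 2.61 Å, is longer than C3-C5, 2.31 Å.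

Now bring in bond orders: the bond orders are of Wiberg's kind, in the IAO basis, at B3LYP-D3(BJ)/def2-SVP. How far has each bond come in the tert-butyl member? C3-C5 and C7-C6 are about equally far along at the transition state of the tert-butyl member. And across the pair? The two members are about the same in the share of its change in bond order that C3-C5 has made and the share of its change in bond order that C7-C6 has made, all at the transition state. Where do the two saddle points stand on the path? The transition state is early in both members. And where does the step end? The reaction energy in electronic energy between the separate, relaxed molecules of the two sides at ωB97M-V/def2-TZVP//B3LYP-D3(BJ)/def2-SVP in the gas phase for the tert-butyl member, -94.8 kcal/mol, is higher than that for the 4-(trifluoromethyl)phenyl member, -95.9 kcal/mol.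

Does the C3-C5 distance at the transition state go along with the barrier here?

In this pair the lower barrier in electronic energy above the separated molecules at ωB97M-V/def2-TZVP//B3LYP-D3(BJ)/def2-SVP in the gas phase goes with the shorter C3-C5 distance at the transition state.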